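`Fc1ccc([C@@H:4]2[CH2:7][CH:8]=[N:2]2)cc1>>Fc1ccc(/[CH:4]=[N:2]/[CH:8]=[CH2:7])cc1`

`N#Cc1ccc([C@H:4]2[CH2:7][CH:8]=[N:2]2)cc1>>N#Cc1ccc(/[CH:4]=[N:2]/[CH:8]=[CH2:7])cc1`

The two reactions shown share their class: either one, taken from left to right as drawn, is a four-electron ring opening of a 1-azetine.

In the 4-fluorophenyl member and the 4-cyanophenyl member alike, the left-hand side is a single four-membered ring of three carbons and one nitrogen, and the right-hand side is a single open chain. On each left-hand side the ring runs from C4 through C7, C8 and N2 back to C4, with a double bond between C8 and N2. On each right-hand side the same atoms stand in the unbranched sequence C4, N2, C8, C7, with C7 as a methylene end and C4 bearing the aryl group. The C7-C4 bond breaks, and the ring is gone with it. N2-C4 rises to a double bond, C7-C8 rises to a double bond, and C8-N2 drops to a single bond. The one group changed is the aryl group: 4-fluorophenyl in the 4-fluorophenyl member, 4-cyanophenyl in the 4-cyanophenyl member. On each side this group sits directly on C4, one of the atoms whose bonds change. Within it, the fluorine atom or the cyano group stands on the ring carbon para to the carbon bonded to C4, on no atom whose bonds change and next to none.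

For both members the reaction energy is taken between the reactant and the product, each at its lowest located minimum, right-hand side less left-hand side; only the level changes; the reaction energies stay electronic and in the gas phase; which member has the lower, that is the more negative, reaction energy is said only for differences above 1.0 kcal/mol; the four numbers rest on the structures optimised at B3LYP-D3(BJ)/def2-SVP. At M06-2X/def2-TZVP, -12.0 kcal/mol is computed as the reaction energy of the 4-fluorophenyl member, -10.8 kcal/mol as that of the 4-cyanophenyl member; the difference comes to 1.2 kcal/mol, and the lower value belongs to the 4-fluorophenyl member. For the reaction energy at ωB97M-V/def2-TZVP the calculation returns -9.6 kcal/mol for the 4-fluorophenyl member and -8.4 kcal/mol for the 4-cyanophenyl member: a difference of 1.2 kcal/mol, and the 4-fluorophenyl member lies lower. The difference, the 4-cyanophenyl member's reaction energy less the 4-fluorophenyl member's, is what a formal exchange would cost or give: the 4-cyanophenyl member's reaction forwards together with the 4-fluorophenyl member's backwards. On going from M06-2X/def2-TZVP to ωB97M-V/def2-TZVP the reaction energy of the 4-fluorophenyl member shifts by +2.4 kcal/mol, the one of the 4-cyanophenyl member by +2.4 kcal/mol; the difference is +1.2 kcal/mol both times: unchanged to the tenth. From 336 reactions of this class 399 pairs were formed and counted: the median sizes are 2.1 kcal/mol for the shift of a reaction energy and 0.2 kcal/mol for the change of a difference; in eight pairs out of ten the change stays at 0.6 kcal/mol or less; 296 pairs can be ranked at M06-2X/def2-TZVP, and at ωB97M-V/def2-TZVP the ranking is unchanged in 273, reversed in none and lost, as too close, in 23; this pair is part of that count. For a pair of the class that was not counted, take the difference as it stands at M06-2X/def2-TZVP and use that value at ωB97M-V/def2-TZVP: eight pairs out of ten stay within 0.6 kcal/mol; the lower member stays the lower in 273 of 296 pairs that can be ranked; for a single reaction energy the median shift is 2.1 kcal/mol, two times the difference's 0.2 kcal/mol or more; agreement between the two settings is counted; the accuracy of either level is a separate matter. In this pair the difference is the same to the tenth at both settings, within the rule's 0.6 kcal/mol; and the 4-fluorophenyl member keeps the lower reaction energy from M06-2X/def2-TZVP to ωB97M-V/def2-TZVP.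

How often such an estimate holds was counted on some computed cases of the class; for further cases it may hold less often.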